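Look at the groups on and next to the reacting atoms in this step: `N#C[C:8]([CH:3]=[CH2:4])=[CH2:6].N#C[C:1]#[C:2]C#N>>N#C[C:8]1=[CH:3][CH2:4][C:1](C#N)=[C:2](C#N)[CH2:6]1`. The step drawn here, read from left to right, is a Diels-Alder reaction with an alkyne as the dienophile.

Start with the left-hand molecule, `[CH2:4]=[CH:3][C:8](=[CH2:6])C#N`. What does it carry? One cyano group, on C8, an inner carbon of the diene. C8 holds the methylene end C6 by a double bond and is joined by a single bond to C3, which bears one hydrogen and is doubly bonded to the other methylene end, C4. So the two end carbons, C4 and C6, bear only hydrogens, and the cyano group stands on the carbon next to C6.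

Now the partner, `N#C[C:1]#[C:2]C#N`. Its carbons C1 and C2 are joined by a triple bond, and each bears one cyano group. Both reacting atoms of this molecule are therefore substituted, and the two ends are alike as drawn.

Which bonds change? Two bonds form: C4-C1 and C6-C2. Within the diene, C3-C8 rises to a double bond, while C4-C3 and C8-C6 each drop to a single bond. C1-C2, a triple bond as drawn, drops to a double bond. At the saddle point the reacting atoms form a ring of six atoms.

What is new in the product, `N#C[C:8]1=[CH:3][CH2:4][C:1](C#N)=[C:2](C#N)[CH2:6]1`? A six-membered carbon ring with two double bonds. C4 and C6 are now ring methylene groups, and the three cyano groups stand on C8, C1 and C2.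

Counted from the separated molecules: electronic energies, gas phase, geometries from B3LYP-D3(BJ)/def2-SVP throughout. +0.2 kcal/mol: by so much this step's barrier moves from M06-2X/def2-TZVP, 18.4 kcal/mol, to ωB97M-V/def2-TZVP, 18.6 kcal/mol. Among the 78 steps of its class computed alike the median move is +0.1 kcal/mol; between -0.5 kcal/mol and +0.7 kcal/mol lie eight of ten: this step lies inside that span. Between M06-2X/def2-TZVP and ωB97M-V/def2-TZVP the class's median move is small, +0.1 kcal/mol: on a next step of this class computed alike it is the allowance that counts: 0.6 kcal/mol around the barrier at M06-2X/def2-TZVP with the median added, as in eight of ten or more of these steps. This step's own sum, 18.5 kcal/mol, misses its barrier at ωB97M-V/def2-TZVP by 0.1 kcal/mol: within the allowance; taken as it is, the barrier at M06-2X/def2-TZVP misses that at ωB97M-V/def2-TZVP by 0.2 kcal/mol; this step is one of the 78 steps counted.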